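`COC(=O)O[CH:1]=[CH2:4].C[C:2](=[O:7])[O:9][OH:10]>>COC(=O)O[C@H:1]1[CH2:4][O:10]1.C[C:2]([OH:7])=[O:9]`

`[CH2:4]=[CH2:1].C[C:2](=[O:7])[O:9][OH:10]>>[CH2:4]1[CH2:1][O:10]1.C[C:2]([OH:7])=[O:9]`

One class holds both reactions shown: taken from left to right as drawn, either one is an epoxidation of an alkene by a peracid (the Prilezhaev reaction).

Both reactions have peracetic acid on the left-hand side and acetic acid on the right-hand side. The partner of the peracid on the left is an alkene: in the methoxycarbonyloxy member a vinyl carbon chain end carrying a methoxycarbonyloxy group, in the hydrogen member plain ethene. The matching product on the right is an epoxide, a three-membered ring of two carbons and one oxygen. The bond changes read the same for both members. On the right-hand side O10 is bonded to both alkene carbons: C4-O10 and C1-O10 are new bonds, and C4-C1 drops to a single bond. The former H10 is now bonded to O7 through the new bond H10-O7, O10-H10 is lost, and O10-O9 breaks. Within the acid, C2-O7 drops to a single bond and O9-C2 rises to a double bond. The one group that is changed stands on C1, an atom whose bonds change, and next to C4. In the methoxycarbonyloxy member C1 carries the methoxycarbonyloxy group through that group's oxygen; in the hydrogen member a hydrogen atom stands there. On the left-hand side this position is on an alkene carbon, on the right-hand side on a ring carbon.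

The same structures, those optimised at B3LYP-D3(BJ)/def2-SVP, are used at both levels; for both members the reaction energy is taken between the separate, relaxed molecules of the two sides, right-hand side less left-hand side; what is compared throughout is the electronic reaction energy in the gas phase; which member has the lower, that is the more negative, reaction energy is said only for differences above 1.0 kcal/mol.

Taken at B3LYP-D3(BJ)/def2-SVP, the reaction energy is -48.1 kcal/mol in the methoxycarbonyloxy member's case and -46.1 kcal/mol in the hydrogen member's; the difference comes to 2.0 kcal/mol, and the lower value belongs to the methoxycarbonyloxy member.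

The methoxycarbonyloxy member has a reaction energy of -45.8 kcal/mol at B3LYP-D3(BJ)/def2-TZVP, the hydrogen member one of -44.2 kcal/mol: the methoxycarbonyloxy member is lower in reaction energy by 1.6 kcal/mol.

The hydrogen member's reaction energy less the methoxycarbonyloxy member's equals the energy of an exchange on paper, in which the hydrogen member's reaction runs forwards and the methoxycarbonyloxy member's backwards.

From B3LYP-D3(BJ)/def2-SVP to B3LYP-D3(BJ)/def2-TZVP, +2.3 kcal/mol is the shift of the methoxycarbonyloxy member's reaction energy and +1.9 kcal/mol that of the hydrogen member's; the difference reads +2.0 kcal/mol at B3LYP-D3(BJ)/def2-SVP and +1.6 kcal/mol at B3LYP-D3(BJ)/def2-TZVP and so changes by 0.4 kcal/mol.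

For 570 pairs from 412 reactions of the class, the median shift of a reaction energy is 2.9 kcal/mol in size, the median change of a difference 0.2 kcal/mol; eight in ten differences change by 0.5 kcal/mol or less; a lower member can be named at B3LYP-D3(BJ)/def2-SVP in 314 pairs: at B3LYP-D3(BJ)/def2-TZVP the same member is lower in 302, the other in none, and the call is too close in 12; this pair is part of that count.

For one more pair from the class, carry the difference at B3LYP-D3(BJ)/def2-SVP over unchanged; eight times out of ten the difference at B3LYP-D3(BJ)/def2-TZVP lies within 0.5 kcal/mol of that; the ranking is kept in 302 of 314 ranked pairs; for a single reaction energy the median shift is 2.9 kcal/mol, two times the difference's 0.2 kcal/mol or more; the accuracy of either level is not what these counts test.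

Held against that rule, this pair's difference changes by 0.4 kcal/mol, within the rule's 0.5 kcal/mol; the methoxycarbonyloxy member stays the lower member, at B3LYP-D3(BJ)/def2-SVP and at B3LYP-D3(BJ)/def2-TZVP.

How often such an estimate holds was counted on some computed cases of the class; for further cases it may hold less often.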